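The forecaster had the structures, the bonds that change, the level and the medium in front of it, and it had no number from the calculation. Let us draw what it saw: `CC(=O)c1cnc[c:5]([N:1]=[N+:2]=[N-:3])[n:6]1>>CC(=O)c1cnc[c:5]2[n:1][n:2][n:3][n:6]12`. The step drawn here, read from left to right, is an azide-tetrazole ring closure.

We start at the six-membered ring, which holds two ring nitrogens. C5 bears the azide chain, running N1, N2, N3, and N6 stands next to C5 in the ring. The acetyl group stands on the other carbon next to N6. One bond forms, N6-N3, and none breaks as drawn. The product carries a five-membered ring fused to the six-membered one.

Now we follow the forecaster's reasoning. The forecaster reasoned that the ring looked electron-poor, which would make the lone pair on N6 a weaker nucleophile than in a simpler ring. It expected the acetyl group to withdraw further density from that nitrogen. The forecaster thought N3 would be only a modest electrophile. It argued that the step would therefore rest on a concerted reorganisation of the azide chain, with no strongly polar attack. The forecaster concluded that the barrier would sit somewhat above that of a simpler closure. It pictured a well bent azide at the saddle point, with the new ring still unfinished. The forecaster expected N6-N3 to be a stretched contact there, still short of a single bond. It judged that the transition state would be central.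

Now we go to the calculation, and we ask how high the climb is. Energies are given in electronic energy at ωB97M-V/def2-TZVP//B3LYP-D3(BJ)/def2-SVP in the gas phase and a barrier is counted from the reactant at its lowest located minimum, unless something else is named. For this step we write down a barrier of 21.5 kcal/mol above the reactant at its lowest located minimum, in electronic energy at ωB97M-V/def2-TZVP//B3LYP-D3(BJ)/def2-SVP in the gas phase. The blind forecast of 24.0 kcal/mol for the barrier in electronic energy above the reactant at its lowest located minimum at ωB97M-V/def2-TZVP//B3LYP-D3(BJ)/def2-SVP in the gas phase was 2.5 kcal/mol too high.

And what lies on the far side of the barrier? Product against reactant, the calculation gives a reaction energy of 0.3 kcal/mol between the reactant and the product, each at its lowest located minimum, in electronic energy at ωB97M-V/def2-TZVP//B3LYP-D3(BJ)/def2-SVP in the gas phase.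

Let us look at the saddle point itself, which carries a single imaginary frequency of 313i cm-1. The optimised structure has N6-N3 at 1.92 Å at the transition state. The forecast of 2.05 Å for N6-N3 was 0.13 Å too long, which counts as a hit. Next on the board goes N6-N3 at 1.35 Å at the product end of the path.

How far have the electrons moved by the top of the climb? By bond order is meant the Wiberg bond order in the IAO basis, by charge the IAO charge, at B3LYP-D3(BJ)/def2-SVP. We begin with the ring nitrogen, writing a charge of -0.30 e on N6 at the reactant end of the path and a charge of -0.16 e on N6 at the transition state. For the azide terminus we write a charge of -0.12 e on N3 at the reactant end of the path and a charge of -0.08 e on N3 at the transition state.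

For the bonds we have N6-N3 with a bond order of 0.51, C5-N1 with a bond order of 1.22 and N2-N3 with a bond order of 2.05. N6-N3 has covered 40% of the way to its product bond order. Along the path the bonds change in one stage. The blind forecast that the transition state would be central holds: the saddle point is central.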